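`CO[C:4](=[CH2:2])[O:9][CH2:1][C:6]#[C:8]CC(C)C`

The ring in which the bonds change has six atoms at the saddle point, C2, C4, O9, C1, C6 and C8, and these are the labelled atoms of the reaction `CO[C:4](=[CH2:2])[O:9][CH2:1][C:6]#[C:8]CC(C)C>>CO[C:4]([CH2:2][C:8](CC(C)C)=[C:6]=[CH2:1])=[O:9]`. As drawn, from left to right, this step is a propargyl Claisen-type [3,3]-sigmatropic rearrangement to an allene. In the reactant, C2 is a methylene end, double-bonded to C4, and C4 also carries the methoxy group and O9. O9 is joined to the methylene carbon C1, C1 to C6, and C6 by a triple bond to C8, which bears the branched alkyl chain. Read off the two drawings, the new bond C2-C8 forms and O9-C1 breaks. C2-C4 drops to a single bond, C4-O9 rises to a double bond and C1-C6 gains double-bond character, while C6-C8, drawn triple on the left, is drawn double on the right. The product carries the allene unit C1, C6, C8, and C2 links C8 to C4.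

The saddle point and the minima on both sides were optimised at B3LYP-D3(BJ)/def2-SVP; each further level named below is a single point on those geometries. The level is B3LYP-D3(BJ)/def2-SVP in the gas phase, the energies are given in electronic energy and a barrier is counted from the minimum at the reactant end of the path, unless something else is named. The discussion here is confined to this one saddle point. What does each change of level do to its barrier? How high is that barrier at each level, and what reaction energy belongs to each?

Begin with the single point that keeps the basis set of the geometry's own level: in electronic energy in the gas phase, the change from B3LYP-D3(BJ)/def2-SVP to B3LYP/def2-SVP//B3LYP-D3(BJ)/def2-SVP raises the barrier, counted from the minimum at the reactant end of the path, by 2.6 kcal/mol. The next single point brings a different functional and a different basis set, and there in electronic energy in the gas phase, the change from B3LYP-D3(BJ)/def2-SVP to PBE0-D3(BJ)/def2-TZVP//B3LYP-D3(BJ)/def2-SVP moves the barrier, counted from the minimum at the reactant end of the path, by 0.6 kcal/mol: the two values count as about the same. Turning to the next functional, in electronic energy in the gas phase, the change from B3LYP-D3(BJ)/def2-SVP to ωB97X-D/def2-TZVP//B3LYP-D3(BJ)/def2-SVP raises the barrier, counted from the minimum at the reactant end of the path, by 4.8 kcal/mol. Then, in electronic energy in the gas phase, the change from B3LYP-D3(BJ)/def2-SVP to ωB97M-V/def2-TZVP//B3LYP-D3(BJ)/def2-SVP raises the barrier, counted from the minimum at the reactant end of the path, by 4.5 kcal/mol. Finally, in electronic energy in the gas phase, the change from B3LYP-D3(BJ)/def2-SVP to M06-2X/6-311+G(d,p)//B3LYP-D3(BJ)/def2-SVP raises the barrier, counted from the minimum at the reactant end of the path, by 5.0 kcal/mol.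

Now the barriers themselves, in the same order of levels. The step starts from a barrier that comes to 18.6 kcal/mol above the minimum at the reactant end of the path, in electronic energy at B3LYP-D3(BJ)/def2-SVP in the gas phase. The single point that keeps the basis set gives a barrier that comes to 21.2 kcal/mol above the minimum at the reactant end of the path, in electronic energy at B3LYP/def2-SVP//B3LYP-D3(BJ)/def2-SVP in the gas phase. Next comes a barrier that comes to 19.2 kcal/mol above the minimum at the reactant end of the path, in electronic energy at PBE0-D3(BJ)/def2-TZVP//B3LYP-D3(BJ)/def2-SVP in the gas phase. The calculation then has a barrier that comes to 23.4 kcal/mol above the minimum at the reactant end of the path, in electronic energy at ωB97X-D/def2-TZVP//B3LYP-D3(BJ)/def2-SVP in the gas phase. After it stands a barrier that comes to 23.1 kcal/mol above the minimum at the reactant end of the path, in electronic energy at ωB97M-V/def2-TZVP//B3LYP-D3(BJ)/def2-SVP in the gas phase. The series closes with a barrier that comes to 23.6 kcal/mol above the minimum at the reactant end of the path, in electronic energy at M06-2X/6-311+G(d,p)//B3LYP-D3(BJ)/def2-SVP in the gas phase.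

What energy separates the two minima themselves? The geometry's own level has a reaction energy that comes to -40.4 kcal/mol between the minima at the two ends of the path, in electronic energy at B3LYP-D3(BJ)/def2-SVP in the gas phase. The single point with the same basis set gives a reaction energy that comes to -38.6 kcal/mol between the minima at the two ends of the path, in electronic energy at B3LYP/def2-SVP//B3LYP-D3(BJ)/def2-SVP in the gas phase. Next comes a reaction energy that comes to -41.2 kcal/mol between the minima at the two ends of the path, in electronic energy at PBE0-D3(BJ)/def2-TZVP//B3LYP-D3(BJ)/def2-SVP in the gas phase. The calculation then has a reaction energy that comes to -40.8 kcal/mol between the minima at the two ends of the path, in electronic energy at ωB97X-D/def2-TZVP//B3LYP-D3(BJ)/def2-SVP in the gas phase. After it stands a reaction energy that comes to -39.8 kcal/mol between the minima at the two ends of the path, in electronic energy at ωB97M-V/def2-TZVP//B3LYP-D3(BJ)/def2-SVP in the gas phase. The series closes with a reaction energy that comes to -37.6 kcal/mol between the minima at the two ends of the path, in electronic energy at M06-2X/6-311+G(d,p)//B3LYP-D3(BJ)/def2-SVP in the gas phase.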